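The groups on and next to the reacting atoms can be read from the labelled structures: `F[C:7]F.CO[C:5]1=[CH:6]CCC1=O>>CO[C@@:5]12C(=O)CC[C@@H:6]1[C:7]2(F)F`. The step drawn here, read from left to right, is an addition of a singlet carbene to an alkene (cyclopropanation). The left side holds two molecules. One is difluorocarbene, whose carbon C7 carries two fluorine atoms and has two bonds as drawn. The other is a cyclopentenone: a five-membered ring with a ketone group and one carbon-carbon double bond in the ring. That double bond joins C5 and C6, the two reacting ring carbons. The methoxy group sits on C5 through its oxygen. The ketone carbon stands next to C5 in the ring, one bond from it. C6 carries one hydrogen and no other substituent. The right side holds one molecule, a bicycle in which a three-membered ring and a five-membered ring share an edge. Two bonds are new there: C7-C5 forms and C7-C6 forms. C7 thereby has four bonds in the product. No bond is gone outright, and C5-C6 drops to a single bond. That bond is the edge shared by the two rings. The product is drawn with defined stereochemistry at both C5 and C6, each a stereocentre. Geometries, harmonic frequencies and energies are all computed at B3LYP-D3(BJ)/def2-SVP in the gas phase; both reaction energies are taken between the separate, relaxed molecules of the two sides, the reactant side's energy being taken off the product side's; the class is one in which two molecules become one. For this step the calculation gives a reaction energy of -45.7 kcal/mol in electronic energy and of -42.1 kcal/mol with zero-point energy: its correction is +3.6 kcal/mol. Every vibration keeps some energy even at absolute zero, its zero-point energy; where two molecules join, part of their translation and rotation turns into new vibrations, which add to the product side's zero-point energy. Over all 22,029 computed steps in which two molecules become one, whatever their class, none larger than 28 non-hydrogen atoms, the middle one of the corrections is +4.5 kcal/mol; four in five stay between +3.4 kcal/mol and +5.6 kcal/mol; so a step of no known class is estimated by its electronic reaction energy plus 4.5 kcal/mol, with 1.1 kcal/mol as the margin. That count is mostly of cycloadditions, though, and a whole class of any kind can lie outside its margin. +4.0 kcal/mol is the median correction of 134 counted steps of this one class; four in five of them lie from +3.6 kcal/mol to +4.3 kcal/mol; this step's own correction lies at the lower end of that range. The finer rule puts the reaction energy with zero-point energy of a further step of the class at its electronic reaction energy plus 4.0 kcal/mol, margin 0.4 kcal/mol, that range's farthest reach from its median; what the margin covers is the correction's spread, not the error of a reaction energy. On this step the coarser rule gives -41.2 kcal/mol against -42.1 kcal/mol computed: 0.9 kcal/mol apart, inside the coarser rule's margin of 1.1 kcal/mol. The class's rule, worked likewise: -45.7 kcal/mol plus 4.0 kcal/mol gives -41.7 kcal/mol, 0.4 kcal/mol from the computed -42.1 kcal/mol, inside the class's margin of 0.4 kcal/mol; on this step the class's rule is the closer of the two.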